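Notes to self on one step, reading the drawing before anything else. The reaction as drawn: `Br[C:8]#[N+:3][O-:5].C1CC[C:7](=[S:1])CC1>>Br[C:8]1=[N:3][O:5][C:7]2(CCCCC2)[S:1]1`.

Start with the left-hand partner, `[O-:5][N+:3]#[C:8]Br`. The bromine sits on C8, C8 is triple-bonded to N3, and N3 is single-bonded to O5. The formal plus charge is on N3 and the formal minus charge is on O5. So the two ends of this partner are C8, with its bromine, and O5, which carries nothing else.

The other partner, `[S:1]=[C:7]1CCCCC1`, is a ring of six carbons with one sulfur doubly bonded to a ring carbon. That ring carbon is C7 and the sulfur is S1. Two methylene groups of the ring sit next to C7, and S1 carries nothing else.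

The product is `Br[C:8]1=[N:3][O:5][C:7]2(CCCCC2)[S:1]1`. Two bonds form, C8-S1 and O5-C7. The new ring runs C8, N3, O5, C7, S1 and back to C8. C7 stays in the carbon ring as well, so it belongs to both rings, and the bromine stays on C8. S1-C7 drops to a single bond. C8-N3 is drawn triple on the left and double on the right. No formal charges remain in the drawing on the right.

As drawn, from left to right, this step is a 1,3-dipolar cycloaddition of a nitrile oxide to a thiocarbonyl group.

Ground rules for these notes: what follows is electronic energy at B3LYP-D3(BJ)/def2-SVP in the gas phase wherever nothing else is named, with each barrier counted from the complex of the two partners. Also, the charges are IAO charges and the bond orders are of Wiberg's kind, in the IAO basis. Along the path the bonds change in one stage.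

Where does the transition state lie? The transition state comes at 27% of the stretch of the path in which the bonds change. And how far have the bond changes come at that point? Judged by how far the bond changes have come at the transition state, 20% on average (under 40% early, over 60% late), the transition state is early; the per cent of the stretch says where it lies on the way, which is another measure.

Now back to the atoms, with S1 and C8 on one side and O5 and C7 on the other. For C8-S1 and O5-C7, at 26% of the stretch of the path in which the bonds change the electronic energy at B3LYP-D3(BJ)/def2-SVP in the gas phase is 6.6 kcal/mol above the complex of the two partners, with C8-S1 at 2.54 Å (bond order 0.21), O5-C7 at 2.42 Å (0.16).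

How high is the climb from the complex? The calculation gives a barrier of 6.6 kcal/mol in electronic energy above the complex of the two partners at B3LYP-D3(BJ)/def2-SVP in the gas phase, beside a barrier of 8.5 kcal/mol in electronic energy above the complex of the two partners at ωB97M-V/def2-TZVP//B3LYP-D3(BJ)/def2-SVP in the gas phase.

C8 and O5 remain the atoms to watch on the one partner, C7 and S1 on the other. For C8-S1 and O5-C7 once more, at 51% of the stretch of the path in which the bonds change the electronic energy at B3LYP-D3(BJ)/def2-SVP in the gas phase is 1.3 kcal/mol above the complex of the two partners, with C8-S1 at 2.25 Å (bond order 0.56), O5-C7 at 2.13 Å (0.41).

The point at 51% of that stretch is not the path's end: its energy stands 41.3 kcal/mol above the minimum at the product end of the path. Overall the step has a reaction energy of -40.0 kcal/mol in electronic energy between the minima at the two ends of the path at B3LYP-D3(BJ)/def2-SVP in the gas phase. On the same geometries the more reliable ωB97M-V/def2-TZVP gives this step a reaction energy of -49.9 kcal/mol.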